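When people quote "the barrier" for this ring closure, which number do they mean?

Start with the drawing: `CO[C:7](=[CH2:9])/[CH:1]=[CH:4]/COC/[CH:6]=[CH:2]/C>>CO[C:7]1=[CH:1][C@H:4]2COC[C@H:6]2[C@H:2](C)[CH2:9]1`. The methoxy group sits on C7, beside the methylene end C9. A methyl group sits on C2, and a chain of carbon, oxygen and carbon links C4 to C6. C9-C2 and C4-C6 are the new bonds. C7-C1 rises to a double bond, while C9-C7, C1-C4 and C2-C6 each drop to a single bond. The product `COC1=C[C@H]2COC[C@H]2[C@H](C)C1` has a six-membered ring fused to a five-membered ring that holds the oxygen. The step drawn here, read from left to right, is an intramolecular Diels-Alder reaction.

Before any calculation, the forecaster reasoned that the methoxy group should raise the reactivity of the diene. It thought the alkyl-substituted dienophile would make a weak electronic match. It also expected the short tether to force a compact arrangement. The forecaster judged that these three features would fix the height of the barrier. For the overall energy, it expected two pi bonds becoming two sigma bonds to release energy. It expected the cis-fused five-membered ring and the lost conjugation of the methoxy diene to trim that release, and mistakenly counted a conjugated enol ether as gained in return, though the reactant is already an enol ether and the product's double bond is conjugated only with the methoxy oxygen.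

To put numbers on this, here the level is ωB97M-V/def2-TZVP//B3LYP-D3(BJ)/def2-SVP in the gas phase, energies are told in electronic energy and a barrier is measured from the reactant at its lowest located minimum, save where something else is named. The calculation gives a 30.7 kcal/mol barrier at ωB97M-V/def2-TZVP//B3LYP-D3(BJ)/def2-SVP in the gas phase, in electronic energy, above the reactant at its lowest located minimum. On the height of the climb, the blind forecast of 25.0 kcal/mol for the barrier in electronic energy above the reactant at its lowest located minimum at ωB97M-V/def2-TZVP//B3LYP-D3(BJ)/def2-SVP in the gas phase turned out 5.7 kcal/mol too low. The count can also start elsewhere, and then the saddle point stands at a 28.5 kcal/mol barrier at ωB97M-V/def2-TZVP//B3LYP-D3(BJ)/def2-SVP in the gas phase, in electronic energy, above the minimum at the reactant end of the path.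

The level of theory is the next thing to vary, and keeping the structures of the saddle point and of the minima on both sides as B3LYP-D3(BJ)/def2-SVP gave them, the barrier in electronic energy above the reactant at its lowest located minimum in the gas phase is 26.1 kcal/mol at B3LYP-D3(BJ)/def2-SVP, 29.5 kcal/mol at M06-2X/6-311+G(d,p), 30.4 kcal/mol at ωB97X-D/6-311+G(d,p), 30.1 kcal/mol at ωB97X-D/def2-SVP and 30.7 kcal/mol at ωB97M-V/def2-TZVP. Taking the shifts one by one, with B3LYP-D3(BJ)/def2-SVP as the reference, M06-2X/6-311+G(d,p)//B3LYP-D3(BJ)/def2-SVP gives a barrier, counted from the reactant at its lowest located minimum, that is 3.4 kcal/mol higher, in electronic energy in the gas phase. In the same way, with B3LYP-D3(BJ)/def2-SVP as the reference, ωB97X-D/6-311+G(d,p)//B3LYP-D3(BJ)/def2-SVP gives a barrier, counted from the reactant at its lowest located minimum, that is 4.3 kcal/mol higher, in electronic energy in the gas phase. Likewise, with B3LYP-D3(BJ)/def2-SVP as the reference, ωB97X-D/def2-SVP//B3LYP-D3(BJ)/def2-SVP gives a barrier, counted from the reactant at its lowest located minimum, that is 4.0 kcal/mol higher, in electronic energy in the gas phase.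

That leaves the medium, where going from the gas phase to a conductor-like polarizable continuum model of acetonitrile at B3LYP-D3(BJ)/def2-SVP, in electronic energy, moves the barrier, counted from the reactant at its lowest located minimum, by 0.1 kcal/mol: the two values count as about the same. Changing the model, going from the gas phase to the SMD (solvation model based on density) continuum model of acetonitrile at B3LYP-D3(BJ)/def2-SVP, in electronic energy, moves the barrier, counted from the reactant at its lowest located minimum, by 0.2 kcal/mol: the two values count as about the same. For the other solvent, going from the gas phase to a conductor-like polarizable continuum model of toluene at B3LYP-D3(BJ)/def2-SVP, in electronic energy, moves the barrier, counted from the reactant at its lowest located minimum, by 0.0 kcal/mol: the two values count as about the same. With its second model, going from the gas phase to the SMD (solvation model based on density) continuum model of toluene at B3LYP-D3(BJ)/def2-SVP, in electronic energy, moves the barrier, counted from the reactant at its lowest located minimum, by 0.3 kcal/mol: the two values count as about the same.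

Now to where the step leads. The path ends with a -37.5 kcal/mol reaction energy at ωB97M-V/def2-TZVP//B3LYP-D3(BJ)/def2-SVP in the gas phase, in electronic energy, between the minima at the two ends of the path. The geometry's own level has a -34.1 kcal/mol reaction energy at B3LYP-D3(BJ)/def2-SVP in the gas phase, in electronic energy, between the minima at the two ends of the path. The calculation also finds a -39.8 kcal/mol reaction energy at ωB97M-V/def2-TZVP//B3LYP-D3(BJ)/def2-SVP in the gas phase, in electronic energy, between the reactant and the product, each at its lowest located minimum. The blind forecast of -33.0 kcal/mol for the reaction energy in electronic energy between the reactant and the product, each at its lowest located minimum at ωB97M-V/def2-TZVP//B3LYP-D3(BJ)/def2-SVP in the gas phase turned out 6.8 kcal/mol too high.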